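How high is the barrier of this step, `COc1ccc([C:2]2=[C:6](Cl)[CH2:7][C:3](=[O:8])[CH2:5]2)cc1>>COc1ccc([C:2]([C:6](Cl)=[CH2:7])=[CH2:5])cc1.[C-:3]#[O+:8]`, and what does that one word "barrier" mean here?

Let us take it slowly, starting from the drawing. The reactant holds a five-membered ring. C3 carries the carbonyl oxygen O8, and its two ring neighbours are the methylene carbons C5 and C7. C5 is attached to C2, which bears the methoxyphenyl group. C7 is attached to C6, which bears the chlorine. C2 and C6 share the ring's double bond. As drawn, C7-C3 and C5-C3 break, C7-C6 and C2-C5 rise to double bonds, C3-O8 rises to a triple bond, and C6-C2 drops to a single bond. C3 leaves with O8 as carbon monoxide.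

As drawn, from left to right, this step is a cheletropic loss of carbon monoxide from a cyclic ketone to a diene.

What might one have foreseen from these structures alone? The forecaster reasoned that the price would be forcing C3 out from between two carbons at once. It thought that conjugation in the transition structure would partly repay the breaking of a weak carbon-carbon bond. The aryl group and the chlorine should each lend some stabilisation to the new double bond beside them. Both should bring the climb below that of an unsubstituted ring. For the overall energy, the forecaster reasoned that trading two carbon-carbon sigma bonds for one new pi bond and a stronger carbonyl would cost energy. Aryl conjugation in the product diene should offset part of that cost.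

Before any energy, we must fix how it is counted. Energies are given in electronic energy at ωB97M-V/def2-TZVP//B3LYP-D3(BJ)/def2-SVP in the gas phase, unless something else is named, and a barrier is counted from the reactant at its lowest located minimum. The calculation gives the step a barrier of 57.9 kcal/mol in electronic energy above the reactant at its lowest located minimum at ωB97M-V/def2-TZVP//B3LYP-D3(BJ)/def2-SVP in the gas phase. The blind forecast of 45.0 kcal/mol for the barrier in electronic energy above the reactant at its lowest located minimum at ωB97M-V/def2-TZVP//B3LYP-D3(BJ)/def2-SVP in the gas phase was 12.9 kcal/mol too low.

Now for your second question, beginning with the starting point of the count. The path has a starting point of its own, and counting from it yields a barrier of 58.0 kcal/mol in electronic energy above the minimum at the reactant end of the path at ωB97M-V/def2-TZVP//B3LYP-D3(BJ)/def2-SVP in the gas phase.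

Next, keep the geometries and change the level of theory. The barrier in electronic energy above the reactant at its lowest located minimum in the gas phase, always with the saddle point and the minima on both sides as optimised at B3LYP-D3(BJ)/def2-SVP, comes to 57.2 kcal/mol at B3LYP-D3(BJ)/def2-SVP, 57.6 kcal/mol at M06-2X/6-31G(d), 56.2 kcal/mol at M06-2X/def2-TZVP, 60.9 kcal/mol at ωB97X-D/def2-TZVP and 57.9 kcal/mol at ωB97M-V/def2-TZVP. Two of these entries can also be read as shifts from the geometry's own level. Going from B3LYP-D3(BJ)/def2-SVP to M06-2X/6-31G(d)//B3LYP-D3(BJ)/def2-SVP, in electronic energy in the gas phase, moves the barrier, counted from the reactant at its lowest located minimum, by 0.4 kcal/mol, which counts as about the same. Going from B3LYP-D3(BJ)/def2-SVP to ωB97X-D/def2-TZVP//B3LYP-D3(BJ)/def2-SVP, in electronic energy in the gas phase, raises the barrier, counted from the reactant at its lowest located minimum, by 3.6 kcal/mol.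

Solvent models come last, two for each of two solvents. Going from the gas phase to a conductor-like polarizable continuum model of toluene at B3LYP-D3(BJ)/def2-SVP, in electronic energy, moves the barrier, counted from the reactant at its lowest located minimum, by 1.0 kcal/mol, which counts as about the same, and going from the gas phase to the SMD (solvation model based on density) continuum model of toluene at B3LYP-D3(BJ)/def2-SVP, in electronic energy, raises the barrier, counted from the reactant at its lowest located minimum, by 3.2 kcal/mol. Going from the gas phase to a conductor-like polarizable continuum model of acetonitrile at B3LYP-D3(BJ)/def2-SVP, in electronic energy, raises the barrier, counted from the reactant at its lowest located minimum, by 1.7 kcal/mol, and going from the gas phase to the SMD (solvation model based on density) continuum model of acetonitrile at B3LYP-D3(BJ)/def2-SVP, in electronic energy, raises the barrier, counted from the reactant at its lowest located minimum, by 3.7 kcal/mol.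

Where does the step lead? The path ends with a reaction energy in electronic energy between the minima at the two ends of the path at ωB97M-V/def2-TZVP//B3LYP-D3(BJ)/def2-SVP in the gas phase that comes to 24.7 kcal/mol. The geometry's own level has a reaction energy in electronic energy between the minima at the two ends of the path at B3LYP-D3(BJ)/def2-SVP in the gas phase that comes to 29.9 kcal/mol. The separated products show a reaction energy in electronic energy between the separate, relaxed molecules of the two sides at ωB97M-V/def2-TZVP//B3LYP-D3(BJ)/def2-SVP in the gas phase that comes to 26.1 kcal/mol. The blind forecast of 12.0 kcal/mol for the reaction energy in electronic energy between the separate, relaxed molecules of the two sides at ωB97M-V/def2-TZVP//B3LYP-D3(BJ)/def2-SVP in the gas phase was 14.1 kcal/mol too low.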